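The forecaster had the drawn structures, the list of changing bonds, the level and the medium in front of it, and it had no number from the calculation. The step is drawn as `C[CH:8]([NH:5][NH:1]O)[CH:9](C)C>>C[CH-:8]/[NH+:5]=[N:1]/O.C[CH2:9]C`. On the left, N1 carries a hydroxyl group and H1 and is joined to N5, while N5 is joined to C8, and C8 carries a methyl group and the isopropyl carbon C9. On the right stand propane and a fragment with a negative charge on C8 and a positive charge on N5. C9-H1 forms, while C8-C9 and N1-H1 break.

What might such a step cost? The forecaster reasoned that H1 would have to move along a bent path. The forecaster argued that turning a neutral molecule into separated charges would be strongly uphill. It reasoned that the methyl groups on C8 and C9 would do little to help, and that alkyl groups would destabilize a carbanion at C8. It expected the hydroxyl group on N1 to offset the positive charge on N5 only weakly. The forecaster concluded that the barrier would lie beyond what a neutral pericyclic step would show.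

And what should the transition state look like? The forecaster judged that it would be late because the step should be strongly endothermic. The forecaster pictured C8-C9 as largely broken at that point. It expected N1-H1 to be stretched as well, with H1 past the midpoint of its transfer and close to C9.

How high is the climb? The level is ωB97M-V/def2-TZVP//B3LYP-D3(BJ)/def2-SVP in the gas phase and the energies are given in electronic energy, unless something else is named; a barrier is counted from the minimum at the reactant end of the path. The calculation separates the two ends of the path by a reaction energy in electronic energy between the minima at the two ends of the path at ωB97M-V/def2-TZVP//B3LYP-D3(BJ)/def2-SVP in the gas phase that comes to 31.8 kcal/mol. For the climb itself it gives a barrier in electronic energy above the minimum at the reactant end of the path at ωB97M-V/def2-TZVP//B3LYP-D3(BJ)/def2-SVP in the gas phase that comes to 79.0 kcal/mol. The blind forecast of 68.0 kcal/mol for the barrier in electronic energy above the minimum at the reactant end of the path at ωB97M-V/def2-TZVP//B3LYP-D3(BJ)/def2-SVP in the gas phase came out 11.0 kcal/mol too low.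

What happens to the carbon-carbon bond? The optimised structures have C8-C9 at 1.56 Å at the reactant end of the path and C8-C9 at 2.54 Å at the transition state. The forecast of 2.25 Å for C8-C9 came out 0.29 Å too short.

Where does the hydrogen stand? On the nitrogen side, the computed path has N1-H1 at 1.02 Å at the reactant end of the path and N1-H1 at 1.22 Å at the transition state. For this bond, the forecast of 1.35 Å for N1-H1 came out 0.13 Å too long. On the carbon side, the path has C9-H1 at 1.50 Å and C9-H1 at 1.10 Å at the product end of the path.

What kind of saddle point is this? Bond orders are Wiberg bond orders in the IAO basis and charges are IAO charges, at B3LYP-D3(BJ)/def2-SVP. Among the atoms, the calculation has C9 with a charge of -0.09 e at the reactant end of the path and C9 with a charge of -0.27 e at the transition state. The structure there has C8-N5 with a bond order of 1.34. C8-C9 has made 66% of its change in bond order. N1-H1 has made 40% of its change in bond order. C9-H1 has made 39% of its change in bond order. The guess that H1 would be past the midpoint of its transfer does not hold: H1 is still nearer N1 than C9. The three forming and breaking bonds have made 48% of their change in bond order on average, with a synchronicity of 0.82 at the transition state. The blind forecast that the transition state would be late does not hold: the saddle point is central.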